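Notes to self on one step. What the forecaster could see: the two reactant structures, the bonds that change, the level, the medium and what was asked. What it could not see: any number of the calculation. The reaction as drawn is `c1c[c:4]([B:9]2OCCO2)co1.C1CC1[C:8](=[O:5])[OH:3]>>c1c[cH:4]co1.C1CO[B:9]([O:5][C:8](C2CC2)=[O:3])O1`. The step drawn here, read from left to right, is a protonolysis of a carbon-boron bond by a carboxylic acid through a six-membered ring. Partner A is `c1c[c:4]([B:9]2OCCO2)co1`, which bears C4 and B9, and partner B is `[O:5]=[C:8]([OH:3])C1CC1`, which bears H3, O3, O5 and C8.

Reading the drawing, B9 sits on C4 of the furan ring and also belongs to a five-membered ring with two oxygens and two carbons. H3 sits on O3 of the acid, O5 is the carbonyl oxygen, and C8 carries the cyclopropyl group. Two bonds form, B9-O5 and C4-H3, and two break, B9-C4 and H3-O3. Going round the drawing, the atoms involved are B9, C4, H3, O3, C8 and O5.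

Now the forecast. The forecaster reasoned that the ring oxygen of the furan would help as the proton arrived at C4. It thought that boron would readily accept the carbonyl oxygen. The forecaster reasoned that proton transfer to a ring carbon would carry a cost and that B9-C4 would have to stretch. The forecaster guessed a barrier above the complex from that balance of help and cost. It reasoned that C4 would need to be accessible to the proton, so B9-C4 should be elongated at the transition state. A guessed length for C4-H3 came with that. The forecaster judged that bond making and bond breaking should be balanced, so the transition state should sit near the middle of the path.

Now the height of the climb. Unless something else is named, barriers are counted from the complex of the two partners and given in electronic energy with zero-point energy, in the gas phase, at ωB97M-V/def2-TZVP//B3LYP-D3(BJ)/def2-SVP. Keeping the structures of the saddle point and of the minima on both sides as B3LYP-D3(BJ)/def2-SVP gave them, the barrier in electronic energy with zero-point energy above the complex of the two partners in the gas phase is 21.0 kcal/mol at B3LYP-D3(BJ)/def2-SVP, 23.1 kcal/mol at B3LYP/6-31G(d), 23.3 kcal/mol at M06-2X/def2-TZVP, 25.6 kcal/mol at ωB97X-D/6-311+G(d,p) and 23.4 kcal/mol at ωB97M-V/def2-TZVP. The blind forecast of 26.0 kcal/mol for the barrier in electronic energy with zero-point energy above the complex of the two partners at ωB97M-V/def2-TZVP//B3LYP-D3(BJ)/def2-SVP in the gas phase proved 2.6 kcal/mol too high. Over the whole step, the calculation has a reaction energy of -10.4 kcal/mol at ωB97M-V/def2-TZVP//B3LYP-D3(BJ)/def2-SVP in the gas phase, in electronic energy with zero-point energy, between the minima at the two ends of the path.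

On to the geometry, beginning with the bond to boron on the furan side: the path has B9-C4 at 1.55 Å at the reactant end of the path and then B9-C4 at 1.74 Å at the transition state. The forecast of 2.05 Å for B9-C4 proved 0.31 Å too long. For the new bond at carbon, the optimised structures have C4-H3 at 1.09 Å at the product end of the path and C4-H3 at 1.28 Å at the transition state. The forecast of 1.40 Å for C4-H3 proved 0.12 Å too long. The bond from the acid oxygen to its proton comes out with H3-O3 at 0.98 Å at the reactant end of the path and H3-O3 at 1.34 Å at the transition state. The bond that O5 makes to boron shows B9-O5 at 1.53 Å and B9-O5 at 1.38 Å at the product end of the path.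

What does it cost to bend the partners into this geometry? The electronic distortion energy of partner A at B3LYP-D3(BJ)/def2-SVP in the gas phase, 46.8 kcal/mol, is larger than that of partner B, 43.8 kcal/mol. Against that stands an electronic interaction energy of -77.5 kcal/mol between the two distorted partners at the transition state at B3LYP-D3(BJ)/def2-SVP in the gas phase.

The orbitals next. The gap from the HOMO of partner B to the LUMO of partner A at B3LYP-D3(BJ)/def2-SVP, 7.4 eV, is larger than the gap from the HOMO of partner A to the LUMO of partner B at B3LYP-D3(BJ)/def2-SVP, 6.5 eV.

Then the charges and bonds. The charges are IAO charges and the bond orders are of Wiberg's kind, in the IAO basis, at B3LYP-D3(BJ)/def2-SVP. Partner B has given up 0.10 e of charge at the transition state, and partner A has taken up 0.10 e of charge at the transition state. On the carbonyl oxygen the calculation has a charge of -0.49 e on O5 at the reactant end of the path and a charge of -0.38 e on O5 at the transition state. Inside the carboxyl group, the saddle point shows a bond order of 1.49 for O3-C8 and a bond order of 1.28 for C8-O5.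

How far has each changing bond come? B9-O5 has made 71% of its change in bond order, and H3-O3 has made 60% of its change in bond order. On the carbon side, C4-H3 has made 48% of its change in bond order, and B9-C4 has made 35% of its change in bond order. Along the path H3-O3 and C4-H3 change together. The four forming and breaking bonds have made 53% of their change in bond order on average at the transition state. The blind forecast that the transition state would be central holds: this is a central transition state.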